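`c1ccc([NH2+:3][BH3-:5])cc1.C/[CH:7]=[N:2]/C>>c1ccc([NH:3][BH2:5])cc1.C[CH2:7][NH:2]C`

`COC[NH2+:3][BH3-:5].C/[CH:7]=[N:2]/C>>COC[NH:3][BH2:5].C[CH2:7][NH:2]C`

As drawn, from left to right, either reaction is a transfer of two hydrogens from an amine borane to an imine.

One group separates the two structures: the substituent on N3, a phenyl ring in the phenyl member and a methoxymethyl group in the methoxymethyl member. The amine borane of either member has N3, formally positive, bearing two hydrogens, H3 among them, and bonded to B5, formally negative, which bears three hydrogens, H5 among them. The partner in both reactions is the same imine, with a methyl group and a hydrogen on C7, a methyl group on N2, and a double bond between C7 and N2. The bond changes are also the same in both: H3-N3 breaks and H3-N2 forms; B5-H5 breaks and H5-C7 forms; C7-N2 drops to a single bond. The varied group stands directly on N3, a reacting atom that parts with H3. It is attached through a ring carbon in the phenyl member and through a methylene carbon, which also carries the methoxy oxygen, in the methoxymethyl member. The amine borane gives a neutral product in which N3 bears one hydrogen and the varied group and stays bonded to B5, which bears two hydrogens. The imine gives ethylmethylamine in both reactions, with the former H5 on C7 and the former H3 on N2.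

Both members' barriers are counted from the separated molecules; two barriers that lie 1.0 kcal/mol or less apart count as too close to call; each structure is optimised at B3LYP-D3(BJ)/def2-SVP, and the harmonic frequencies are computed on it at the same level; all barriers here come from one level, B3LYP-D3(BJ)/def2-SVP, in the gas phase; 298.15 K and 1 atm, ideal gas, are the conditions of the free energies; the free energy, unlike the electronic energy, counts that two separate molecules give up free motion to reach one saddle point. In electronic energy the barrier is 2.6 kcal/mol for the phenyl member and 6.6 kcal/mol for the methoxymethyl member: the two lie 4.0 kcal/mol apart, and the phenyl member has the lower barrier. For the phenyl member the barrier in free energy is 14.6 kcal/mol, for the methoxymethyl member it is 17.5 kcal/mol; between the two lies a gap of 2.9 kcal/mol, the phenyl member being the lower. Going from electronic energy to free energy, the barrier of the phenyl member moves by +12.0 kcal/mol, that of the methoxymethyl member by +10.9 kcal/mol; the methoxymethyl member's barrier less the phenyl member's makes a gap of +4.0 kcal/mol before the change and of +2.9 kcal/mol after, a move of 1.1 kcal/mol. Taking the counted pairs of the class together, 77 pairs of 79 reactions, the median size of a barrier's move is 10.5 kcal/mol, that of a gap's move 0.6 kcal/mol; 1.1 kcal/mol or less holds for eight of ten gaps; among the 45 pairs with a called gap in electronic energy the order is the same in free energy for 33, the other way round for none and too close to call for 12; the count holds this pair too. Turning to a further pair of the class, take the gap in electronic energy as the estimate of the gap in free energy, usually to within 1.1 kcal/mol; a barrier by itself moves by 10.5 kcal/mol in the median, at least twice as far as a gap (0.6 kcal/mol); the 1.1 kcal/mol comes from the spread of the gaps' moves and holds nothing of the error of the harmonic treatment. Here the gap moves by 1.1 kcal/mol and so lies within the 1.1 kcal/mol that eight of ten keep; and the order stands: the lower barrier is the phenyl member's in electronic energy and in free energy.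

How often such an estimate holds was counted on some computed cases of the class; for further cases it may hold less often.

Outside that comparison, on the same geometries, the more reliable ωB97M-V/def2-TZVP gives electronic barriers of 10.2 kcal/mol for the phenyl member and 14.2 kcal/mol for the methoxymethyl member.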